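Bond ledger for `C[C@H:8]1[C:5](=O)[CH:3]=[C:1]1c1ccc(Cl)cc1>>C/[CH:8]=[C:1](/c1ccc(Cl)cc1)[CH:3]=[C:5]=O`: C5-C8 breaks, and no bond forms. That is the whole drawn list of bonds made and broken, short enough to keep in my head. Note to self for everything further down: the charges are IAO charges and the bond orders are of Wiberg's kind, in the IAO basis, at B3LYP-D3(BJ)/def2-SVP.

Now the labels, read off the reactant `C[C@H:8]1[C:5](=O)[CH:3]=[C:1]1c1ccc(Cl)cc1` with care. C8 carries the methyl group and one hydrogen and is drawn as a stereocentre. C5 is the carbonyl carbon. C3 carries one hydrogen. C1 carries the chlorophenyl group, with its chlorine para to the point of attachment. The reactant is drawn with a four-membered ring, and a carbon-carbon double bond sits in that ring. C5-C8 is one of the ring bonds, so breaking it opens the ring to a chain. The drawing then rewrites the chain: C1-C8 rises to a double bond, C5-C3 rises to a double bond, and C3-C1 drops to a single bond. The oxygen stays on C5, drawn with a double bond on both sides, so C5 ends up as a ketene end.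

Here comes the fork. In the open chain C1 has the chlorophenyl group and C3 as its substituents, and C8 has the methyl group and a hydrogen, so the double bond between these two atoms can come out in two forms. The reactant is the same on both paths and so are the bonds that change; the paths go by the name of the alkene they make. The E-alkene path ends at `C/[CH:8]=[C:1](\[CH:3]=[C:5]=O)c1ccc(Cl)cc1`. The Z-alkene path ends at `C/[CH:8]=[C:1](/[CH:3]=[C:5]=O)c1ccc(Cl)cc1`. C8 stops being a stereocentre on either path.

What is open, then? Where on its path does each transition state stand? How high is each barrier? Is there a gap between the two, and how wide? Do the charges on C5 and C8 at the transition state differ between the paths? And do the two products lie at different energies?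

Take the position on the path. The transition state is central in both paths.

Next the heights of the two paths. Convention for these notes: read every energy as electronic energy at ωB97M-V/def2-TZVP on geometries from B3LYP-D3(BJ)/def2-SVP in the gas phase unless the sentence names something else, and every barrier as measured from the reactant at its lowest located minimum. Setting the E-alkene and Z-alkene paths side by side, from the Z-alkene path to the E-alkene path the barrier in electronic energy above the reactant at its lowest located minimum at ωB97M-V/def2-TZVP//B3LYP-D3(BJ)/def2-SVP in the gas phase goes up by 3.4 kcal/mol, from 27.9 kcal/mol to 31.3 kcal/mol. With both numbers on the page, the verdict can go down. The Z-alkene path is favoured over the E-alkene path, of the paths computed.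

What sets the two transition states apart? Look at the two ends of the breaking bond, C5 and C8. The two paths are about the same in the charge on C5 and the charge on C8, all at the transition state. Then the other end of each path, the two alkene products. The reaction energy in electronic energy between the reactant and the product, each at its lowest located minimum at ωB97M-V/def2-TZVP//B3LYP-D3(BJ)/def2-SVP in the gas phase on the Z-alkene path, 1.8 kcal/mol, and that on the E-alkene path, 1.5 kcal/mol, are about the same. Last entry, to read beside the gap: the barrier in electronic energy above the reactant at its lowest located minimum at B3LYP-D3(BJ)/def2-SVP in the gas phase on the E-alkene path, 28.4 kcal/mol, is higher than that on the Z-alkene path, 25.1 kcal/mol.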